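`[BH3-:1][NH3+:4].CC[N:5]=[C:7](C)C>>[BH2:1][NH2:4].CC[NH:5][CH:7](C)C`

`[BH3-:1][NH3+:4].C[C:7](C)=[N:5]c1c(F)c(F)c(F)c(F)c1F>>[BH2:1][NH2:4].C[CH:7](C)[NH:5]c1c(F)c(F)c(F)c(F)c1F`

Read from left to right, both reactions drawn here are of one class: each is a transfer of two hydrogens from an amine borane to an imine.

The single change between the two structures lies on N5: the ethyl member carries an ethyl group there, and the pentafluorophenyl member carries a pentafluorophenyl group, a six-membered carbon ring joined to N5 through one ring carbon, with a fluorine on each of the other five. The rest of the drawing is common to both members. The molecule that gives up the hydrogens is ammonia borane, in which B1 and N4 are joined by a single bond. B1 bears three hydrogens, H1 among them, and a formal negative charge; N4 bears three hydrogens, H4 among them, and a formal positive charge. The molecule that takes them up is an imine: N5 is double-bonded to C7, and C7 bears two methyl groups. In both members two bonds form and two break. H4 moves from nitrogen to nitrogen: H4-N4 breaks and H4-N5 forms. H1 moves from boron to carbon: B1-H1 breaks and H1-C7 forms. C7-N5 drops to a single bond. The changed group therefore sits directly on a reacting atom, N5, which gains the bond to the former H4. The products are an aminoborane, with two hydrogens on B1 and two on N4, and a secondary amine. In that amine, N5 bears the former H4 and the group of its member, and C7 bears the former H1 and the two methyl groups.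

All barriers here come from one level, B3LYP-D3(BJ)/def2-SVP, in the gas phase; at 1.0 kcal/mol or less a gap counts as too close to call; a barrier means, for both members, the height above the separated molecules; the geometries come from B3LYP-D3(BJ)/def2-SVP for both kinds of energy, the harmonic frequencies from the same level; for the free energies every molecule counts as an ideal gas at 1 atm and 298.15 K; two freely moving molecules have become one body at the saddle point, which trades translation and rotation for vibration, and the free energy counts this trade where the electronic energy does not.

In electronic energy, the ethyl member has a barrier of 3.6 kcal/mol and the pentafluorophenyl member one of 2.4 kcal/mol; between the two lies a gap of 1.2 kcal/mol, the pentafluorophenyl member being the lower.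

In free energy the barrier is 14.1 kcal/mol for the ethyl member and 13.9 kcal/mol for the pentafluorophenyl member: the two lie 0.2 kcal/mol apart, too close to call.

With the change of the kind of energy the ethyl member's barrier moves by +10.5 kcal/mol and the pentafluorophenyl member's by +11.5 kcal/mol: the gap (the pentafluorophenyl member's barrier less the ethyl member's) goes from -1.2 kcal/mol to -0.2 kcal/mol and so moves by 1.0 kcal/mol.

Over 77 counted pairs, made of 79 reactions of this class, by size, the median move is 10.5 kcal/mol for a barrier and 0.6 kcal/mol for a gap, and eight gaps of ten move by 1.1 kcal/mol or less; 45 of the pairs have a gap that is called in electronic energy: in free energy the order is kept in 33 of these, turned round in none and too close to call in 12; the count takes in this pair too.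

Where a further pair of the class comes in, the estimate of the gap in free energy is the gap in electronic energy, to within 1.1 kcal/mol in eight cases of ten; the barriers themselves move at least twice as far: 10.5 kcal/mol in the median against 0.6 kcal/mol; none of these numbers says how accurate the harmonic treatment is.

This pair's own move of the gap, 1.0 kcal/mol, lies within the 1.1 kcal/mol that covers eight cases of ten; and the order that is called in electronic energy cannot be called in free energy.

How often such an estimate holds was counted on some computed cases of the class; for further cases it may hold less often.

Outside that comparison, on the same geometries, the more reliable ωB97M-V/def2-TZVP gives electronic barriers of 11.0 kcal/mol for the ethyl member and 11.2 kcal/mol for the pentafluorophenyl member. By those values the two barriers are too close to rank. In free energy, by the same corrections as above, they become 21.5 kcal/mol for the ethyl member and 22.7 kcal/mol for the pentafluorophenyl member, so there the ethyl member has the lower barrier.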